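What sits where? I read the drawing of the nitro member: `CC[C:3]#[N+:4][CH2-:6].O=[N+]([O-])[C:5]1=[CH:1]CCC1>>CC[C:3]1=[N:4][CH2:6][C@:5]2([N+](=O)[O-])CCC[C@H:1]12`. C3 carries an ethyl group and is tied to N4. N4 is tied to C6, a bare methylene end. That is the partner `[CH2-][N+]#CCC`, the same in both members. C1 is a ring carbon with one hydrogen. C5 is its neighbour across the ring double bond and carries the nitro group, as in `O=[N+]([O-])C1=CCCC1`. The other member has `FC(F)(F)C1=CCCC1`, with a trifluoromethyl group on that same carbon. That is the one change. It stands directly on a reacting atom.

Two bonds form, C3-C1 and C6-C5. C1-C5 drops to a single bond, and C3-N4 drops from a triple to a double bond. In the drawn product a new five-membered ring stands fused to the old one. It holds C3, N4, C6, C5 and C1. C1 keeps its hydrogen and C5 keeps its group.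

I turn to the forecast. The forecaster pictured electrons flowing from the partner into the alkene. It reasoned that the nitro group would pull the alkene's empty orbital down sharply by conjugation. The forecaster expected the trifluoromethyl group to pull that orbital down by less, working through the sigma framework. The forecaster concluded that the nitro member should have the lower barrier and that the gap should be clear.

Unless something else is named, barriers are counted from the separated molecules and given in electronic energy, in the gas phase, at ωB97M-V/def2-TZVP//B3LYP-D3(BJ)/def2-SVP. On the order of the two members, the blind forecast that the nitro member would have the lower barrier holds: the barrier in electronic energy above the separated molecules at ωB97M-V/def2-TZVP//B3LYP-D3(BJ)/def2-SVP in the gas phase for the trifluoromethyl member, 2.5 kcal/mol, is higher than that for the nitro member, -2.2 kcal/mol. The blind forecast of 4.0 kcal/mol for the gap by which the nitro member would lie below the other, both barriers taken in electronic energy above the separated molecules at ωB97M-V/def2-TZVP//B3LYP-D3(BJ)/def2-SVP in the gas phase, came out 0.7 kcal/mol too small, which counts as a hit.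

I fix the difference now. From one member to the other, the barrier in electronic energy above the separated molecules at ωB97M-V/def2-TZVP//B3LYP-D3(BJ)/def2-SVP in the gas phase of the nitro member lies 4.7 kcal/mol below that of the trifluoromethyl member. For comparison, the barrier in electronic energy above the separated molecules at B3LYP-D3(BJ)/def2-SVP in the gas phase for the nitro member, -6.2 kcal/mol, is lower than that for the trifluoromethyl member, -1.0 kcal/mol.

Now I look at each transition state, one bond at a time. How far each bond has come is part of my question. The bond orders are of Wiberg's kind, in the IAO basis, at B3LYP-D3(BJ)/def2-SVP. C5 holds the group. The bond to ask about now is C6-C5, the new bond on that carbon. C6-C5 at the transition state of the nitro member, 2.84 Å, is longer than that bond at the transition state of the trifluoromethyl member, 2.63 Å. The share of its change in bond order that C6-C5 has made at the transition state of the trifluoromethyl member, 18%, is larger than that at the transition state of the nitro member, 9%.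

The next bond is C3-C1, on the neighbouring carbon. C3-C1 at the transition state of the trifluoromethyl member, 2.40 Å, is longer than that bond at the transition state of the nitro member, 2.33 Å. The share of its change in bond order that C3-C1 has made at the transition state of the trifluoromethyl member, 23%, and that at the transition state of the nitro member, 21%, are about the same.

I set the two new bonds side by side inside each member. In the nitro member, C3-C1 at the transition state of the nitro member, 2.33 Å, is shorter than C6-C5, 2.84 Å. In the trifluoromethyl member, C3-C1 at the transition state of the trifluoromethyl member, 2.40 Å, is shorter than C6-C5, 2.63 Å. Along the path, the transition state is early in both members.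

The step ends at `CCC1=NC[C@]2([N+](=O)[O-])CCC[C@H]12` and `CCC1=NC[C@@]2(C(F)(F)F)CCC[C@@H]12`, and the reaction energy in electronic energy between the separate, relaxed molecules of the two sides at ωB97M-V/def2-TZVP//B3LYP-D3(BJ)/def2-SVP in the gas phase for the trifluoromethyl member, -82.1 kcal/mol, and that for the nitro member, -81.7 kcal/mol, are about the same.

Does the barrier go along with the C3-C1 distance at the transition state?

In this pair the lower barrier in electronic energy above the separated molecules at ωB97M-V/def2-TZVP//B3LYP-D3(BJ)/def2-SVP in the gas phase goes with the shorter C3-C1 distance at the transition state.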